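`C[CH:6]=[N+:2]=[N-:4].C[C:9](C)=[N:3]CC#N`

Notes to self, for later. Start with the five atoms that make the ring at the saddle point: C6, N2, N4, N3, C9, in that order around, with C9 closing back onto C6. Three of them come from one molecule and two from the other. The reaction as drawn: `C[CH:6]=[N+:2]=[N-:4].C[C:9](C)=[N:3]CC#N>>C[C@@H:6]1[N:2]=[N:4][N:3](CC#N)[C:9]1(C)C`. The step drawn here, read from left to right, is a 1,3-dipolar cycloaddition of a diazo compound to an imine.

The diazo compound is diazoethane, `C[CH:6]=[N+:2]=[N-:4]`. Its three reacting atoms run in a chain, C6, N2, N4. C6 is double-bonded to N2, which carries the formal plus charge. N2 is double-bonded to the terminal N4, which carries the formal minus charge. C6 bears one methyl group and one hydrogen.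

The imine is `C[C:9](C)=[N:3]CC#N`. Its two reacting atoms are C9 and N3, joined by a double bond. C9 bears two methyl groups and no hydrogen. N3 bears a cyanomethyl group: a methylene attached to N3, with the cyano group on that methylene. The bonds of this group stay out of the list of changes.

Now the bonds. Two new bonds are needed, one at each end of the chain: C6-C9 forms between the two carbons, and N4-N3 forms between the two nitrogens. C6-N2 drops to a single bond. C9-N3 drops to a single bond. As drawn, N2 and N4 are joined by a double bond on both sides of the arrow. No drawn bond breaks, and nothing leaves: every atom of the two molecules ends up in the product.

The product is `C[C@@H:6]1[N:2]=[N:4][N:3](CC#N)[C:9]1(C)C`. It has a five-membered ring with three nitrogens in a row, N2, N4 and N3, and two neighbouring carbons, C6 and C9. The two formal charges of the diazo compound are gone. N3 now has three single bonds, to N4, to C9 and to the methylene of the cyanomethyl group. C9 is a quaternary carbon, with its two methyl groups, N3 and C6. C6 keeps its methyl group and its hydrogen, and it is drawn with a defined configuration. Three methyl groups therefore stand on the two adjacent ring carbons.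

At B3LYP-D3(BJ)/def2-SVP in the gas phase: electronic energies, counted from the complex of the two partners; a bond's progress is the share made of its change in Wiberg bond order between the path's two ends. The step has a barrier of 19.1 kcal/mol and a reaction energy of -19.3 kcal/mol. The saddle point in numbers: C6-C9 2.09 Å (bond order 0.46) and N4-N3 2.20 Å (bond order 0.31). At the saddle point the two forming bonds have come 37% of their way on the mean; its class, 53 steps computed alike, has a median of 37%, with eight of ten from 33% to 41%: this step lies inside that span. Up to a reaction energy of -14.6 kcal/mol, their median, these steps make up the more downhill half, with saddle points at a median of 34%; the other half at 40%: in this class the bonds have come less far at the saddle points of the more downhill steps; this step is of the more downhill half. Its class beside two others computed alike, in the order of their median reaction energies; each gives that median and the median of how far the bonds have come at the saddle points: a gas-phase shift of a hydrogen from oxygen to silicon within the Lewis adduct of a silylene with a single water or alcohol molecule, the second half of the insertion into the O-H bond, 97 steps: -55.3 kcal/mol, 60%; this step's class, 53 steps: -14.6 kcal/mol, 37%; a [2+2] cycloreversion of a beta-lactone to a ketene and a carbonyl compound, 167 steps: +25.3 kcal/mol, 62%. Of every 100 steps of this step's class 60 have the bond in C6-C9's place further along at the saddle point, 0 the one in N4-N3's place, and in 40 the two are level or no call can be made; in this step C6-C9 is the further along. Within 4 points of the median of this step's class: there lie eight of ten or more of its steps, and so much a next step of the class has to allow for; less far the more downhill that next step is.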